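Let us put on the board what the forecaster could see, and what stayed hidden. It saw the two drawn structures, `CC(=[C:8]=[NH2+])[N:5]([O-])[CH2:2]C` going to `C/C(=[C:8](\N)[CH2:2]C)[N:5]=O`, the bonds that change, and the kind of calculation that was asked for. It saw no energy, no length and no bond order. We read the drawing the same way. N5 carries the ethyl group through C2, an oxide oxygen, and a carbon that bears a methyl group. That carbon is doubly bonded to C8, and C8 is doubly bonded to a protonated nitrogen. C2-N5 breaks and C2-C8 forms, so the ethyl group moves from the nitrogen to a carbon that stands two atoms along the chain. In the product both formal charges are gone, N5 is part of a nitroso group, and C8 carries an amino group.

Now the reasoning from the drawing alone. The forecaster reasoned that the cationic end would make C8 a strong electrophile. It reasoned that the oxide on N5 would push electrons toward the new nitrogen-oxygen double bond while the ethyl group leaves. A saturated carbon was thought to migrate poorly, and the bridging arrangement between N5 and C8 was expected to cost energy. The forecaster concluded that push and pull would bring the barrier below that of a neutral alkyl shift. For the geometry, it pictured C2 roughly midway between the two termini, and the forming bond should come out a little longer than the breaking one. The forecaster judged that the transition state would be central.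

We turn to the optimised saddle point and begin with the bond to the nitrogen. The starting structure has C2-N5 at 1.49 Å at the reactant end of the path, and the saddle point shows C2-N5 at 2.11 Å at the transition state. The forecast of 2.00 Å for C2-N5 came out 0.11 Å too short, which counts as a hit. On the other side of the migrating carbon we find C2-C8 at 2.27 Å, against C2-C8 at 1.51 Å at the product end of the path. For this distance, the blind forecast of 2.10 Å for C2-C8 at the transition state came out 0.17 Å too short.

How far along are the two bonds? A word on the bookkeeping: the charges are IAO charges and the bond orders are of Wiberg's kind, in the IAO basis, at B3LYP-D3(BJ)/def2-SVP. By that count C2-N5 has made 62% of its change in bond order at the transition state, and C2-C8 has made 38% of its change in bond order. Averaged over the pair, the two forming and breaking bonds have made 50% of their change in bond order on average. As to where the saddle point lies, the blind forecast that the transition state would be central holds: this is a central transition state.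

What remains is the height of the climb. For the energies, the level is ωB97M-V/def2-TZVP//B3LYP-D3(BJ)/def2-SVP in the gas phase and the energies are given in electronic energy, unless something else is named; a barrier is counted from the minimum at the reactant end of the path. The calculation gives a reaction energy in electronic energy between the minima at the two ends of the path at ωB97M-V/def2-TZVP//B3LYP-D3(BJ)/def2-SVP in the gas phase that comes to -32.3 kcal/mol. Across the three functionals, with the saddle point and the minima on both sides kept as optimised at B3LYP-D3(BJ)/def2-SVP, the barrier in electronic energy above the minimum at the reactant end of the path in the gas phase comes to 46.6 kcal/mol at B3LYP-D3(BJ)/def2-SVP, 52.9 kcal/mol at M06-2X/def2-TZVP and 51.7 kcal/mol at ωB97M-V/def2-TZVP. Concerning that height, the blind forecast of 23.0 kcal/mol for the barrier in electronic energy above the minimum at the reactant end of the path at ωB97M-V/def2-TZVP//B3LYP-D3(BJ)/def2-SVP in the gas phase came out 28.7 kcal/mol too low.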